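What happens to this thiosulfinate, and what barrier does the step have in two kinds of calculation?

Begin with the groups at the reacting atoms, and keep the drawing in view: `CC(C)[S@:5](=[O:6])[S:2][CH2:4]c1ccc(Cl)cc1>>CC(C)[S:5][OH:6].Clc1ccc([CH:4]=[S:2])cc1`. The step drawn here, read from left to right, is a syn elimination of a thiosulfinate over five centres, giving a thiocarbonyl compound and a sulfenic acid.

In the reactant, S5 carries an isopropyl group and a doubly bonded oxygen, O6, and its third bond goes to S2. S5 is drawn with a defined configuration. S2 links S5 to C4, a methylene carbon that bears H4, a second hydrogen and a phenyl ring with a chlorine para to C4.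

H4 is the hydrogen that changes partners: H4-C4 breaks and H4-O6 forms. S2-S5 breaks as well, which separates the molecule into two. S5-O6 drops to a single bond, and O6 is now a hydroxyl oxygen on S5 in the sulfenic acid, `CC(C)[S:5][OH:6]`. C4-S2 rises to a double bond, and C4 now bears one hydrogen and the chlorophenyl ring in the thiocarbonyl compound, `[S:2]=[CH:4]c1ccc(Cl)cc1`. At the saddle point the reacting atoms H4, C4, S2, S5 and O6 form a ring of five atoms.

Electronic energies in the gas phase, barriers from the reactant at its lowest located minimum; both levels on geometries from B3LYP-D3(BJ)/def2-SVP. 13.3 kcal/mol at B3LYP/def2-SVP, 15.5 kcal/mol at B3LYP-D3(BJ)/def2-SVP: this step's barrier moves by +2.2 kcal/mol between the two. Over 96 steps of the class, computed alike, that change has a median of +0.7 kcal/mol; its middle eight tenths run from +0.1 kcal/mol to +1.9 kcal/mol: this step lies over the upper end of that span. In size the class's median move, +0.7 kcal/mol, stays under the allowance, so the allowance matters more; what carries over to a next step computed alike is the barrier at B3LYP/def2-SVP plus the class's median, with an allowance of 1.2 kcal/mol, as an estimate of the barrier at B3LYP-D3(BJ)/def2-SVP: for eight of ten or more of the counted steps the allowance was enough. With no median added, this step's two barriers, 13.3 kcal/mol and 15.5 kcal/mol, are 2.2 kcal/mol apart; the median puts the sum at 14.0 kcal/mol, a distance of 1.5 kcal/mol: outside the allowance. This step does not belong to the 96 steps counted. A basis as small as def2-SVP describes oxidised sulfur poorly. This step's barrier is better taken from ωB97M-V/def2-TZVP, which on the same geometries gives 26.7 kcal/mol.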